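`FC(F)(S(=O)(=O)N[CH2:5][C@H:1]1[C:8]([CH3:3])([CH3:9])[CH2:2][N:6](S(c2n(S(=O)(=O)c3c(cccc3)F)c3ccccc3c2)(=O)=O)[CH2:4][CH2:7]1)F`

Two methyl groups, C3 and C9, sit together on C8, and next door C1 carries C5, a methylene that leads to a nitrogen capped by a trifluoromethyl sulfonyl group. Across the ring, N6 holds a sulfonyl bridge running out to an indole, and the indole's own nitrogen carries a second sulfonyl group with a fluorophenyl ring on it. Here is the whole molecule: `FC(F)(S(=O)(=O)N[CH2:5][C@H:1]1[C:8]([CH3:3])([CH3:9])[CH2:2][N:6](S(c2n(S(=O)(=O)c3c(cccc3)F)c3ccccc3c2)(=O)=O)[CH2:4][CH2:7]1)F`.

The step is a piperidine ring passing out of its chair. The atoms that move are C8, C2, N6, C4, C7 and C1, which is every member of that ring, with N6 as its only heteroatom. C2, C4 and C7 are plain methylenes, C8 is a fully substituted carbon, and C1 is the stereocentre, which keeps its configuration throughout, as start and end share one drawing. The structures and energies were computed with the neural network potential OrbMol v2.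

The drawing leaves several things open. Which way do the groups on C8 and C1 point at the start? What shape does the ring reach at the end of the step? Does N6 stay pyramidal along the way, and how far does the ring pucker at each point?

The chair is the one in which C3 on C8 is equatorial, C9 on C8 is axial and C5 on C1 is axial. The path starts from this chair, which need not be the lower one. The ring sets out as a chair and finishes as a twist-boat. The sum of the three bond angles at N6 is about 355° in the chair, 360° in the transition structure and about 345° in the twist-boat. The total pucker of the ring is 0.55 Å in the chair, 0.54 Å at the saddle and 0.78 Å in the twist-boat.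

The potential imitates ωB97M-V with def2-TZVPD. Now for the energies: how high is the saddle point, and where does the second minimum lie? The scale is gas-phase electronic energy, from the starting minimum. Leaving the chair takes a climb of 6.1 kcal/mol to the saddle point. The path began from a single starting conformer. The second minimum sits 2.0 kcal/mol above the first, and from there the ring faces a return barrier of 4.1 kcal/mol. This is the first leg of a ring inversion; the way on to the other chair was not computed.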